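On seeing `Br[C:2]([CH:3]=[CH2:1])=[CH2:4].c1coc(C[CH:5]=[O:8])n1>>Br[C:2]1=[CH:3][CH2:1][C@H:5](Cc2ncco2)[O:8][CH2:4]1`, the forecaster reasoned that C5 should be the electrophilic end of the carbonyl. The step drawn here, read from left to right, is a hetero-Diels-Alder reaction of a diene with a heterodienophile. Partner A is `[CH2:1]=[CH:3][C:2](=[CH2:4])Br`, which bears C1, C2, C3 and C4, and partner B is `[O:8]=[CH:5]Cc1ncco1`, which bears C5 and O8.

What must change can be read off the drawing. Two bonds form, C1-C5 and C4-O8, and they close a six-membered ring in the product. C3-C2 rises to a double bond, while C1-C3, C2-C4 and C5-O8 each drop to a single bond.

The forecaster argued that the bromine on C2 should help C1 by weak donation, probably a mistake since that donation goes mainly to C4, and should deactivate C4 by its inductive pull. It concluded from that premise that C1 should be the more nucleophilic end of the diene, though that end is probably C4. It reasoned that C1-C5 should be the shorter forming bond at the transition state. The forecaster expected C4-O8 to stay long there, because the oxygen end should close only once charge had built up. The forecaster judged the carbonyl pi bond a poor partner and expected little activation from the bromine. It argued that the step should be demanding. It reasoned that bond formation would be partial along both coordinates, and it concluded that the transition state would be central.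

A sceptic starts with distances, the plainest thing to check. How far apart do the reacting atoms stand at the saddle point? The optimised structure has a C1-C5 distance of 2.06 Å at the transition state. The forecast of 2.05 Å for C1-C5 came out 0.01 Å too short, which counts as a hit. The other forming bond shows a C4-O8 distance of 2.02 Å. The forecast of 2.35 Å for C4-O8 came out 0.33 Å too long. What is the yardstick for a finished bond? The product end of the path supplies a C1-C5 distance of 1.53 Å at the product end of the path and a C4-O8 distance of 1.41 Å.

Distances leave open how much bonding exists at that point, and a measure for it has to be named. Bond orders are Wiberg bond orders in the IAO basis and charges are IAO charges, at B3LYP-D3(BJ)/def2-SVP. The saddle point carries a C1-C5 bond order of 0.46 at the transition state and a C4-O8 bond order of 0.36. Within partner A the calculation has a C3-C2 bond order of 1.40, a C1-C3 bond order of 1.42 and a C2-C4 bond order of 1.45. The carbonyl of partner B stands at a C5-O8 bond order of 1.45.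

How far have the forming bonds come on their way? C1-C5 has made 46% of its change in bond order, and C4-O8 has made 37% of its change in bond order. On average the two forming bonds stand at 42% of their change in bond order. The blind forecast that the transition state would be central holds: the transition state is central. How many stages does the path have? Along the path the bonds change in one stage.

Has charge moved between the partners at that point? Partner A has given up 0.18 e of charge at the transition state, and partner B has taken up 0.18 e of charge at the transition state.

Energies come next, and their footing has to be stated before any of them is trusted. The level is ωB97M-V/def2-TZVP//B3LYP-D3(BJ)/def2-SVP in the gas phase, the energies are given in electronic energy and a barrier is counted from the separated molecules, unless something else is named. What separates the frontier orbitals of the partners? One direction has a gap of 5.7 eV from the HOMO of partner A to the LUMO of partner B at B3LYP-D3(BJ)/def2-SVP. The other has a gap of 5.5 eV from the HOMO of partner B to the LUMO of partner A at B3LYP-D3(BJ)/def2-SVP.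

What do the two ends of the step say? Between them stands a reaction energy that comes to -30.0 kcal/mol in electronic energy between the separate, relaxed molecules of the two sides at ωB97M-V/def2-TZVP//B3LYP-D3(BJ)/def2-SVP in the gas phase.

What does it cost to bring the partners into the geometry of the saddle point, and what comes back from their contact? The 26.1 kcal/mol of electronic energy to distort partner A, the 15.9 kcal/mol of electronic energy to distort partner B and the electronic interaction energy of -24.1 kcal/mol between them add up to the barrier of 17.9 kcal/mol in electronic energy above the separated molecules at B3LYP-D3(BJ)/def2-SVP in the gas phase.

One figure remains to be asked for, the height of the climb itself. The calculation gives a barrier that comes to 24.5 kcal/mol in electronic energy above the separated molecules at ωB97M-V/def2-TZVP//B3LYP-D3(BJ)/def2-SVP in the gas phase. The blind forecast of 29.0 kcal/mol for the barrier in electronic energy above the separated molecules at ωB97M-V/def2-TZVP//B3LYP-D3(BJ)/def2-SVP in the gas phase came out 4.5 kcal/mol too high.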